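`C[C:8]1(C)[O:2][CH:9]=[C:3]1C1CC1>>C[C:8](C)=[C:3](C1CC1)[CH:9]=[O:2]`

`CCC(=O)[C:3]1=[CH:9][O:2][C:8]1(C)C>>CCC(=O)[C:3]([CH:9]=[O:2])=[C:8](C)C`

Each of the two reactions drawn here, read from left to right, is a four-electron ring opening of a 2H-oxete.

The cyclopropyl member and the propanoyl member share the same core: a four-membered ring of one oxygen and three carbons, with one double bond in the ring and a pair of methyl groups on one ring carbon. With labels, the ring runs O2, C9, C3, C8 and back to O2. C8 carries the two methyl groups and is bonded to O2 and C3. C9 carries one hydrogen and is double-bonded to C3. The bond work is the same in both members. O2-C8 breaks, which opens the ring. O2-C9 rises to a double bond, C3-C8 rises to a double bond, and C9-C3 drops to a single bond. The one group that differs sits directly on C3, a reacting atom, next to C8, the carbon that loses its oxygen. In the cyclopropyl member that group is the cyclopropyl ring; in the propanoyl member it is a ketone carbonyl bearing an ethyl chain, attached through the carbonyl carbon. Each product is an open-chain aldehyde: C9 and O2 make up the aldehyde group, and C8 keeps its two methyl groups.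

No structure is optimised anew for either level: the geometries are those of B3LYP-D3(BJ)/def2-SVP; which barrier is the lower is said only for gaps over 1.0 kcal/mol; for either member a barrier is the height above the reactant at its lowest located minimum; the numbers compared are electronic energies in the gas phase.

The cyclopropyl member's barrier stands at 31.8 kcal/mol and the propanoyl member's at 26.1 kcal/mol at M06-2X/def2-TZVP; the propanoyl member's is the lower by 5.7 kcal/mol.

At ωB97M-V/def2-TZVP, the cyclopropyl member has a barrier of 29.2 kcal/mol and the propanoyl member one of 23.5 kcal/mol; the propanoyl member's is the lower by 5.7 kcal/mol.

From M06-2X/def2-TZVP to ωB97M-V/def2-TZVP the cyclopropyl member's barrier moves by -2.6 kcal/mol and the propanoyl member's by -2.6 kcal/mol; the gap, the propanoyl member's barrier less the cyclopropyl member's, stays at -5.7 kcal/mol: unchanged to the tenth.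

Taking the counted pairs of the class together, 368 pairs of 264 reactions, 2.6 kcal/mol is the median size of a barrier's move and 0.2 kcal/mol that of a gap's; eight of ten gaps move by 0.4 kcal/mol or less; counted over the 296 pairs whose gap is called at M06-2X/def2-TZVP: the same order at ωB97M-V/def2-TZVP in 288, the other order in none, too close to call in 8; this pair is one of those counted.

If a further pair of this class is in question, the gap at ωB97M-V/def2-TZVP is estimated as the gap at M06-2X/def2-TZVP, plus or minus 0.4 kcal/mol in eight cases of ten; against a gap's 0.2 kcal/mol, a barrier's own median move is 2.6 kcal/mol: twice as much or more; none of these numbers says how accurate either level is.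

For this pair the gap's move is 0.0 kcal/mol: within the 0.4 kcal/mol that covers eight cases of ten; the order of the two holds, with the propanoyl member the lower at M06-2X/def2-TZVP as at ωB97M-V/def2-TZVP.

How often such an estimate holds was counted on some computed cases of the class; for further cases it may hold less often.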